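In `C/[N:1]=[CH:2]/[O:8][C:3](=O)c1c(F)c(F)c(F)c(F)c1F>>C[N:1]([CH:2]=[O:8])[C:3](=O)c1c(F)c(F)c(F)c(F)c1F`, N1-C3 is the bond to be made and O8-C3 the bond to be broken. As drawn, from left to right, this step is a Mumm rearrangement. The reactant is an open chain that runs from a methyl group through N1, C2 and O8 to C3. N1 carries the methyl group and is doubly bonded to C2. C2 bears one hydrogen atom and a single bond to O8, and O8 links C2 to C3 through two single bonds. C3 is a carbonyl carbon: besides O8, it holds a doubly bonded oxygen atom, which has no label, and a benzene ring whose other five carbons each carry a fluorine atom. The product is an isomer of the reactant, and both molecules are neutral. In the product, N1 has three single bonds to carbon: one to the methyl group, one to C2 and one to C3. C2 is now a formyl carbon, with one hydrogen atom and O8 as its doubly bonded oxygen. C3 is a carbonyl carbon joined to N1, its own oxygen atom and the fluorinated ring, and N1 therefore carries two carbonyl groups. Between the two sides, C3 passes from O8 to N1, two atoms that are both neighbours of C2. C2-N1 drops to a single bond, and C2-O8 rises to a double bond. Electronic energies in the gas phase are used throughout; the two levels differ in how the energy is computed, not in the structures: the geometries are those of B3LYP-D3(BJ)/def2-SVP; each reaction energy is taken between the reactant and the product, each at its lowest located minimum. This step's reaction energy reads -22.7 kcal/mol at B3LYP-D3(BJ)/def2-SVP and -21.4 kcal/mol at B3LYP-D3(BJ)/def2-TZVP: the reaction energy shifts by +1.3 kcal/mol. Within the class, over 147 counted steps, the median shift is +2.1 kcal/mol, with eight of ten between +1.2 kcal/mol and +2.8 kcal/mol; this step, one of those counted, lies inside that span. As to a further step of the class, add 2.1 kcal/mol to its reaction energy at B3LYP-D3(BJ)/def2-SVP to estimate the one at B3LYP-D3(BJ)/def2-TZVP, allowing 0.9 kcal/mol, that span's farthest reach from its median; that margin is on the change of level alone. On this step: -22.7 kcal/mol plus 2.1 kcal/mol gives -20.6 kcal/mol; the calculation at B3LYP-D3(BJ)/def2-TZVP has -21.4 kcal/mol; the two values lie 0.8 kcal/mol apart, inside the margin.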